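The six-carbon chain in `CO[C:2]([CH2:9][CH2:3][C:1](F)=[CH2:4])=[CH2:8]>>CO[C:2](=[CH2:9])[CH2:8][CH2:4][C:1](F)=[CH2:3]` carries two substituents. A methoxy group sits on C2 and a fluorine on C1. On the left, C2 holds the double bond to the methylene end C8 and a single bond to C9, while C1 holds the double bond to the methylene end C4 and a single bond to C3. C3 and C9 are the two methylene carbons in the middle of the chain, each next to one of the substituted carbons.

Which bonds change between the two sides as drawn? C4-C8 forms and C3-C9 breaks. C1-C3 rises to a double bond and C9-C2 rises to a double bond, while C4-C1 drops to a single bond and C2-C8 drops to a single bond. As drawn, from left to right, this step is a Cope rearrangement. The molecules on the two sides of this step are the same, though atoms have changed places: the step is degenerate.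

Where does the geometry of this step come from? The saddle point and the minima on both sides were optimised at B3LYP-D3(BJ)/def2-SVP in gas phase, and every other level below is a single point on those geometries. At the saddle point the reacting atoms form a ring of six atoms, in the shape of a boat.

How high does the saddle point lie above the reactant? For the energies that come now, here the level is B3LYP-D3(BJ)/def2-SVP in the gas phase, energies are told in electronic energy and a barrier is measured from the reactant at its lowest located minimum, save where something else is named. The level of the geometry itself yields a 42.7 kcal/mol barrier above the reactant at its lowest located minimum, in electronic energy at B3LYP-D3(BJ)/def2-SVP in the gas phase.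

What do the single points give for that barrier? The first of them yields a 45.1 kcal/mol barrier above the reactant at its lowest located minimum, in electronic energy at B3LYP/6-31G(d)//B3LYP-D3(BJ)/def2-SVP in the gas phase. A second, on the same basis set as the first, comes out with a 41.8 kcal/mol barrier above the reactant at its lowest located minimum, in electronic energy at B3LYP-D3(BJ)/6-31G(d)//B3LYP-D3(BJ)/def2-SVP in the gas phase. The third, with another functional and another basis set, arrives at a 49.6 kcal/mol barrier above the reactant at its lowest located minimum, in electronic energy at ωB97X-D/6-311+G(d,p)//B3LYP-D3(BJ)/def2-SVP in the gas phase.

What separates the two ends of the step at each of these levels? The level of the geometry itself has a 0.0 kcal/mol reaction energy between the reactant and the product, each at its lowest located minimum, in electronic energy at B3LYP-D3(BJ)/def2-SVP in the gas phase. The first single point comes out with a 0.0 kcal/mol reaction energy between the reactant and the product, each at its lowest located minimum, in electronic energy at B3LYP/6-31G(d)//B3LYP-D3(BJ)/def2-SVP in the gas phase. The second yields a 0.0 kcal/mol reaction energy between the reactant and the product, each at its lowest located minimum, in electronic energy at B3LYP-D3(BJ)/6-31G(d)//B3LYP-D3(BJ)/def2-SVP in the gas phase. The third arrives at a 0.0 kcal/mol reaction energy between the reactant and the product, each at its lowest located minimum, in electronic energy at ωB97X-D/6-311+G(d,p)//B3LYP-D3(BJ)/def2-SVP in the gas phase.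

How far does each single point stand from the barrier at the level of the geometry? Taking them in the same order, going from B3LYP-D3(BJ)/def2-SVP to B3LYP/6-31G(d)//B3LYP-D3(BJ)/def2-SVP, in electronic energy in the gas phase, raises the barrier, counted from the reactant at its lowest located minimum, by 2.4 kcal/mol. For the second single point, going from B3LYP-D3(BJ)/def2-SVP to B3LYP-D3(BJ)/6-31G(d)//B3LYP-D3(BJ)/def2-SVP, in electronic energy in the gas phase, moves the barrier, counted from the reactant at its lowest located minimum, by 0.9 kcal/mol: the two values count as about the same. For the third, going from B3LYP-D3(BJ)/def2-SVP to ωB97X-D/6-311+G(d,p)//B3LYP-D3(BJ)/def2-SVP, in electronic energy in the gas phase, raises the barrier, counted from the reactant at its lowest located minimum, by 6.9 kcal/mol.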